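`CO[C:6]1=[CH:3][C@H:9]2[O:10][C:8](=O)[C@@H:4]1[C:7](OC)=[C:5]2C>>CO[c:6]1[cH:3][cH:9][c:5](C)[c:7](OC)[cH:4]1.O=[C:8]=[O:10]`

`CO[C:6]1=[CH:3][C@H:9]2[O:10][C:8](=O)[C@@H:4]1[C:7](SC)=[C:5]2C>>CO[c:6]1[cH:3][cH:9][c:5](C)[c:7](SC)[cH:4]1.O=[C:8]=[O:10]`

One class holds both reactions shown: taken from left to right as drawn, either one is a retro-Diels-Alder loss of carbon dioxide from the bicyclic adduct of a 2-pyrone and an alkyne.

Both the methoxy member and the methylthio member have one bicyclic lactone on the left-hand side, built on a six-membered carbon ring. A bridge of C8 and O10, with C8 also carrying a carbonyl oxygen, spans that ring from C4 to C9. The right-hand side of each member holds two molecules: carbon dioxide, made from C8, O10 and the carbonyl oxygen, and a benzene derivative whose ring consists of C3, C4, C5, C6, C7 and C9. In each member two bonds break, C4-C8 and C9-O10. No pair of atoms unbonded on the left is bonded on the right. O10-C8 rises to a double bond. C4-C6, C4-C7, C3-C9 and C9-C5 gain double-bond character, and the drawn double bonds C6-C3 and C7-C5 become ring bonds of the benzene ring. The one group changed is the substituent on C7: a methoxy group in the methoxy member, a methylthio group in the methylthio member. On the left-hand side C7 is next to C4, an atom of a breaking bond, and two bonds from C9, the other such atom. On the right-hand side the group stands on the ring carbon between C4 and C5.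

Which member has the lower, that is the more negative, reaction energy is said only for differences above 1.0 kcal/mol; neither the kind of energy nor the medium changes: each number is an electronic reaction energy in the gas phase; the same structures, those optimised at B3LYP-D3(BJ)/def2-SVP, are used at both levels; for both members the reaction energy is taken between the separate, relaxed molecules of the two sides, right-hand side less left-hand side. At M06-2X/def2-TZVP, -46.5 kcal/mol is computed as the reaction energy of the methoxy member, -42.0 kcal/mol as that of the methylthio member, so that the methoxy member lies 4.5 kcal/mol lower. At ωB97M-V/def2-TZVP the methoxy member shows a reaction energy of -43.3 kcal/mol, the methylthio member one of -38.5 kcal/mol; the two differ by 4.8 kcal/mol, with the methoxy member the lower. The methylthio member's reaction energy less the methoxy member's equals the energy of an exchange on paper, in which the methylthio member's reaction runs forwards and the methoxy member's backwards. The step from M06-2X/def2-TZVP to ωB97M-V/def2-TZVP changes the reaction energy of the methoxy member by +3.2 kcal/mol and that of the methylthio member by +3.5 kcal/mol; with its sign, the difference is +4.5 kcal/mol before and +4.8 kcal/mol after the change, 0.3 kcal/mol apart. From 245 reactions of this class 326 pairs were formed and counted: this change of level shifts a reaction energy by 2.7 kcal/mol and the difference within a pair by 0.2 kcal/mol, median sizes; in eight pairs out of ten the difference changes by at most 0.3 kcal/mol; for the 242 pairs that can be ranked at M06-2X/def2-TZVP, the ranking at ωB97M-V/def2-TZVP is the same in 228, reversed in none and too close to call in 14; this pair was itself counted. On a further pair from this class, the difference at M06-2X/def2-TZVP serves as the estimate at ωB97M-V/def2-TZVP, to within 0.3 kcal/mol eight times out of ten; of the 242 ranked pairs the ranking survives in 228; for a single reaction energy the median shift is 2.7 kcal/mol, two times the difference's 0.2 kcal/mol or more; the counts compare one setting with the other and give no verdict on either level. For this pair the rule is off by 0.3 kcal/mol, a miss within the 0.3 kcal/mol that covers eight pairs in ten; the methoxy member stays the lower member, at M06-2X/def2-TZVP and at ωB97M-V/def2-TZVP.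

How often such an estimate holds was counted on some computed cases of the class; for further cases it may hold less often.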